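How high is the barrier of `N=[C:4]([CH3:8])[CH3:1].CC[CH:6]=[O:2]>>N=[C:4]=[CH2:1].CC[CH:6]([OH:2])[CH3:8]`, and what do I allow for on a next step of its kind?

The steps classed with this one are steps that start from two molecules, taken from a public data set and computed anew; they share one pattern of bonds with it: a carbon-carbon bond forms, a hydrogen-oxygen bond forms, a carbon-carbon bond breaks, a carbon-hydrogen bond breaks, a carbon-carbon single bond becomes a double bond and a carbon-oxygen double bond becomes a single bond. The class takes in which changing bonds share an atom and leaves out all else in a structure; in size the members go up to 10 non-hydrogen atoms.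

The bonds to make are C6-C8 and O2-H1, and the bonds to break are C8-C4 and C1-H1. The imine of acetone carries two methyl groups on C4, the carbon double-bonded to nitrogen, and the nitrogen bears one hydrogen. One methyl group is C8; the other is C1, which holds H1. Propanal is the partner: its aldehyde carbon C6 bears an ethyl group and one hydrogen and is double-bonded to O2. C8 passes from C4 to C6 as a methyl group, and H1 passes from C1 to O2. C1-C4 rises to a double bond and C6-O2 drops to a single bond. At the saddle point the reacting atoms form a ring of six atoms: C1, H1, O2, C6, C8 and C4. Two molecules come out. One is the ketenimine, in which C4 bears a double bond to C1 and a double bond to nitrogen. The other is a secondary alcohol, in which C6 now carries the methyl group C8 and O2 carries the former H1.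

Geometries from B3LYP-D3(BJ)/def2-SVP; on them electronic energies in the gas phase, barriers from the separated molecules. This step's barrier is 88.1 kcal/mol at B3LYP-D3(BJ)/def2-SVP and 96.2 kcal/mol at ωB97M-V/def2-TZVP: it moves by +8.1 kcal/mol. That move has a median of +9.4 kcal/mol in its class (48 steps computed alike) and runs from +6.9 kcal/mol to +11.7 kcal/mol in eight of ten: this step lies inside that span. The barrier at ωB97M-V/def2-TZVP of a next step computed alike is estimated by its barrier at B3LYP-D3(BJ)/def2-SVP with the class's median added, give or take 2.5 kcal/mol: it held in eight of ten or more of these steps. If nothing is added, this step's barrier at B3LYP-D3(BJ)/def2-SVP is 8.1 kcal/mol off the one at ωB97M-V/def2-TZVP; the sum with the median, 97.5 kcal/mol, is 1.3 kcal/mol off, within the allowance. The 48 steps counted include this step.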